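What sits at the reacting atoms? In `[H]/[N:1]=[C:6](\C)N`, C6 carries a methyl group and an amino group and is double-bonded to N1, which bears one hydrogen. In `C[O:5][CH2:9]C`, O5 stands between a methyl group and C9, the methylene carbon of an ethyl group. The product as drawn is `C[O:5][C:6](C)(N)[NH:1][CH2:9]C`.

In this step, as in every member of its class, a carbon-nitrogen bond forms, a carbon-oxygen bond forms, a carbon-oxygen bond breaks and a carbon-nitrogen double bond becomes a single bond; the members are steps that start from two molecules, all from a public data set and recomputed here. Of a structure only the changing bonds, and which of them have an atom in common, decide on membership; 10 non-hydrogen atoms is the largest member's size.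

Which bonds change, and between which atoms? On the ether side, C9-O5 breaks, which parts the ethyl group from the methoxy group. C9-N1 forms, and the ethyl group is then attached to nitrogen. O5-C6 forms, which places the methoxy group on the former double-bond carbon, and C6-N1 drops to a single bond.

Which atoms make up the ring of the saddle point? There the reacting atoms N1, C6, O5 and C9 form a ring of four atoms.

What is new in the product? C6 now bears four single bonds: to its methyl group, its amino group, O5 and N1. N1 now bears the ethyl group and one hydrogen.

The geometries come from B3LYP-D3(BJ)/def2-SVP; the barriers, electronic energies in the gas phase, count from the separated molecules.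

This step's barrier is 79.1 kcal/mol at B3LYP/def2-SVP and 71.2 kcal/mol at B3LYP-D3(BJ)/def2-SVP: it moves by -7.9 kcal/mol. Eight of ten of the 70 steps of its class computed alike show a move between -7.2 kcal/mol and -4.4 kcal/mol, with a median of -5.7 kcal/mol: this step lies under the lower end of that span. What carries over to a next step computed alike is the barrier at B3LYP/def2-SVP plus the class's median, with an allowance of 1.5 kcal/mol, as an estimate of the barrier at B3LYP-D3(BJ)/def2-SVP: it held in eight of ten or more of these steps. Left as it stands, this step's 79.1 kcal/mol at B3LYP/def2-SVP lies 7.9 kcal/mol from its barrier at B3LYP-D3(BJ)/def2-SVP; the class's median added gives a sum of 73.4 kcal/mol, 2.2 kcal/mol away: outside the allowance. This step is itself among the 70 steps counted.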